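`FC(F)[CH2:1][OH:9].CC[N:3]=[C:7](C)C>>FC(F)[CH:1]=[O:9].CC[NH:3][CH:7](C)C`

`FC(F)[CH2:1][OH:9].C[C:7](C)=[N:3]c1ccccc1Cl>>FC(F)[CH:1]=[O:9].C[CH:7](C)[NH:3]c1ccccc1Cl`

The two reactions drawn here belong to one class: read from left to right, each is an uncatalysed transfer of two hydrogens from an alcohol to an imine.

What stays the same in both reactions is the alcohol and the set of bonds that change. The alcohol is a two-carbon chain: C1 bears O9, H1, a second hydrogen and a difluoromethyl group, and O9 bears H9. In the ethyl member and the 2-chlorophenyl member alike, the partner of the alcohol is an imine, in which C7 bears two methyl groups and is double-bonded to N3. Two bonds form, H1-C7 and H9-N3, and two break, H1-C1 and O9-H9. C7-N3 drops to a single bond, and C1-O9 rises to a double bond.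

The one group that is changed is the substituent on N3, an atom of the reacting core that gains a bond to the former H9. In the ethyl member, N3 bears an ethyl group, attached through its methylene carbon. In the 2-chlorophenyl member, N3 bears a benzene ring, attached through one ring carbon, and the chlorine stands on the neighbouring ring carbon.

Each reaction gives two products. One is the same aldehyde in both members, with C1 double-bonded to O9 and still bearing the difluoromethyl group. The other is a secondary amine. C7 now bears the former H1 and its two methyl groups, and N3 bears the former H9, the resulting isopropyl group and the ethyl or 2-chlorophenyl group of its member.

Gaps of 1.0 kcal/mol or less are left uncalled; one set of geometries, from the gas phase, serves both media; either member's barrier starts from the separated molecules; the kind of energy and the level stay the same throughout: electronic energy, at B3LYP-D3(BJ)/def2-SVP.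

For the ethyl member the barrier in the gas phase is 13.3 kcal/mol, for the 2-chlorophenyl member it is 16.4 kcal/mol, a gap of 3.1 kcal/mol with the ethyl member as the lower.

In a conductor-like polarizable continuum model of toluene the barrier is 14.3 kcal/mol for the ethyl member and 17.7 kcal/mol for the 2-chlorophenyl member: the ethyl member has the lower barrier, by 3.4 kcal/mol.

The ethyl member's barrier moves by +1.0 kcal/mol from the gas phase to the conductor-like model of toluene, the 2-chlorophenyl member's by +1.3 kcal/mol; the gap between the two, counted as the 2-chlorophenyl member's barrier less the ethyl member's, changes from +3.1 kcal/mol to +3.4 kcal/mol, by 0.3 kcal/mol.

Among 192 counted pairs that 189 reactions of the class form, a single barrier moves by a median of 0.8 kcal/mol, the gap of a pair by a median of 0.2 kcal/mol, signs left aside; eight of ten gaps stay within 0.4 kcal/mol; of the 103 pairs with a called gap in the gas phase the order is the same in the conductor-like model of toluene for 88, the other way round for none and too close to call for 15; this pair is one of those counted.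

Where a further pair of the class comes in, the gap in the gas phase carries over to the conductor-like model of toluene as it is, within 0.4 kcal/mol in eight cases of ten; a barrier by itself moves by 0.8 kcal/mol in the median, at least twice as far as a gap (0.2 kcal/mol); these numbers leave aside how near the continuum model comes to the truth.

This pair's gap moves by 0.3 kcal/mol, within the allowance of 0.4 kcal/mol; the pair's order holds: the ethyl member has the lower barrier in the gas phase and in the conductor-like model of toluene.

How often such an estimate holds was counted on some computed cases of the class; for further cases it may hold less often.

Outside that comparison, on the same geometries, the more reliable ωB97M-V/def2-TZVP gives gas-phase barriers of 25.0 kcal/mol for the ethyl member and 29.3 kcal/mol for the 2-chlorophenyl member.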